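The reaction as drawn for the 3-fluorophenyl member is `COC[NH2+:7][BH3-:2].Fc1cccc([CH:3]=[O:9])c1>>COC[NH:7][BH2:2].Fc1cccc([CH2:3][OH:9])c1`. The molecule `COC[NH2+:7][BH3-:2]` serves in both members: B2 bears H2, while N7 bears H7 and a methoxymethyl group. Only the aldehyde differs. In `[O:9]=[CH:3]c1cccc(F)c1` the aldehyde group stands on a benzene ring, with the fluorine meta to it. The other aldehyde, `[O:9]=[CH:3]C1OCCO1`, bears a five-membered ring with two oxygens, and the carbon between those oxygens carries the aldehyde group. Two bonds must form, H7-O9 and H2-C3, and two must break, H7-N7 and B2-H2. The varied group therefore sits on C3, an atom that gains a bond, and O9 is the neighbour of C3.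

What should this one change do? The forecaster reasoned that the aryl aldehyde would pay a price for losing its conjugation as C3 turned pyramidal. It expected the meta fluorine to offset this only mildly. The forecaster argued that the two ring oxygens of the other group would pull electron density from the carbonyl and make C3 more electrophilic. It also thought that one of those oxygens could interact favorably with the nitrogen side of the cyclic transition state. The forecaster concluded that the 1,3-dioxolan-2-yl member should have the lower barrier, and it guessed a size for the gap.

The setting, unless another is named: electronic energy, ωB97M-V/def2-TZVP//B3LYP-D3(BJ)/def2-SVP, the gas phase, with a barrier measured from the separated molecules. The blind forecast that the 1,3-dioxolan-2-yl member would have the lower barrier holds: the barrier in electronic energy above the separated molecules at ωB97M-V/def2-TZVP//B3LYP-D3(BJ)/def2-SVP in the gas phase for the 3-fluorophenyl member, 5.9 kcal/mol, is higher than that for the 1,3-dioxolan-2-yl member, -0.7 kcal/mol. The blind forecast of 2.5 kcal/mol for the gap by which the 1,3-dioxolan-2-yl member would lie below the other, both barriers taken in electronic energy above the separated molecules at ωB97M-V/def2-TZVP//B3LYP-D3(BJ)/def2-SVP in the gas phase, came out 4.1 kcal/mol too small. From one member to the other, the barrier in electronic energy above the separated molecules at ωB97M-V/def2-TZVP//B3LYP-D3(BJ)/def2-SVP in the gas phase of the 1,3-dioxolan-2-yl member lies 6.6 kcal/mol below that of the 3-fluorophenyl member.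

A barrier alone says nothing about the bonds, so what has to be known next? Where on the path do the two transition states stand? The transition state is early in both members. Judging how far each bond has come needs a yardstick: by bond order is meant the Wiberg bond order in the IAO basis, at B3LYP-D3(BJ)/def2-SVP. Begin with H2, on its way from B2 to C3, the atom that carries the group. The two members are about the same in the H2-C3 distance, the B2-H2 distance, the share of its change in bond order that H7-O9 has made and the share of its change in bond order that H2-C3 has made, all at the transition state.

Now H7, on its way from N7 to O9. On the O9 side, H7-O9 at the transition state of the 1,3-dioxolan-2-yl member, 1.44 Å, is longer than that bond at the transition state of the 3-fluorophenyl member, 1.35 Å. On the N7 side, H7-N7 at the transition state of the 3-fluorophenyl member, 1.16 Å, is longer than that bond at the transition state of the 1,3-dioxolan-2-yl member, 1.11 Å. What share of its change has H7-N7 made? H7-N7 has made 29% of its change in bond order at the transition state of the 3-fluorophenyl member, and H7-N7 has made 24% of its change in bond order at the transition state of the 1,3-dioxolan-2-yl member. And the bond at boron? The share of its change in bond order that B2-H2 has made at the transition state of the 1,3-dioxolan-2-yl member, 45%, is smaller than that at the transition state of the 3-fluorophenyl member, 51%.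

How evenly do the bonds change? A sceptic reads each member on its own. At the transition state of the 3-fluorophenyl member, H7-O9 is less advanced than H2-C3, while H7-O9 and H7-N7 are about equally far along at the transition state of the 3-fluorophenyl member. At the transition state of the 1,3-dioxolan-2-yl member, H2-C3 is further along than H7-O9, and at the transition state of the 1,3-dioxolan-2-yl member, H2-C3 is further along than H7-N7.

Where does the step end? The reaction energy in electronic energy between the separate, relaxed molecules of the two sides at ωB97M-V/def2-TZVP//B3LYP-D3(BJ)/def2-SVP in the gas phase for the 1,3-dioxolan-2-yl member, -28.5 kcal/mol, is lower than that for the 3-fluorophenyl member, -20.5 kcal/mol.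

Does the H7-O9 distance at the transition state go along with the barrier?

In this pair the lower barrier in electronic energy above the separated molecules at ωB97M-V/def2-TZVP//B3LYP-D3(BJ)/def2-SVP in the gas phase goes with the longer H7-O9 distance at the transition state.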